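Start with the drawing: `O=[C:9]=[C:7](F)F.CC(C)(C)[C:1]#[C:4]C>>CC(C)(C)[C:1]1=[C:4](C)[C:7](F)(F)[C:9]1=O`. C7 carries two fluorines, and C9, its neighbour, carries the oxygen. Across the alkyne, C1 bears the tert-butyl group and C4 bears a methyl group. The fluorine-bearing carbon meets the methyl-bearing carbon: C7-C4 forms. The carbon with the oxygen meets the carbon with the tert-butyl group: C9-C1 forms. Meanwhile C7-C9 drops to a single bond and C1-C4 drops to a double bond. The drawn product has a four-membered ring, with the oxygen still on C9 and both fluorines still on C7.

The step drawn here, read from left to right, is a [2+2] cycloaddition of a ketene with an alkyne to a cyclobutenone.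

The saddle point and the minima on both sides of it were optimised at B3LYP-D3(BJ)/def2-SVP, and every other level here is a single point on those same structures. Anyone planning around a barrier from a paper has two questions. How high is it for this alkyne and this ketene? And how far does the number differ from level to level?

Here the level is B3LYP-D3(BJ)/def2-SVP in the gas phase, energies are told in electronic energy and a barrier is measured from the complex of the two partners, save where something else is named. On the optimised structures the calculation finds a barrier of 4.3 kcal/mol in electronic energy above the complex of the two partners at B3LYP-D3(BJ)/def2-SVP in the gas phase. The path closes with a -69.3 kcal/mol reaction energy in electronic energy between the minima at the two ends of the path at B3LYP-D3(BJ)/def2-SVP in the gas phase.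

Staying with that basis set, the next level is B3LYP/def2-SVP. Here the calculation has a barrier of 6.3 kcal/mol in electronic energy above the complex of the two partners at B3LYP/def2-SVP//B3LYP-D3(BJ)/def2-SVP in the gas phase. In electronic energy in the gas phase, the change from B3LYP-D3(BJ)/def2-SVP to B3LYP/def2-SVP//B3LYP-D3(BJ)/def2-SVP raises the barrier, counted from the complex of the two partners, by 2.0 kcal/mol. Beside it stands a -68.0 kcal/mol reaction energy in electronic energy between the minima at the two ends of the path at B3LYP/def2-SVP//B3LYP-D3(BJ)/def2-SVP in the gas phase.

Now the basis set changes, with B3LYP-D3(BJ)/def2-TZVP as the next single point. What barrier stands there? This single point comes out at a barrier of 4.4 kcal/mol in electronic energy above the complex of the two partners at B3LYP-D3(BJ)/def2-TZVP//B3LYP-D3(BJ)/def2-SVP in the gas phase. In electronic energy in the gas phase, the change from B3LYP-D3(BJ)/def2-SVP to B3LYP-D3(BJ)/def2-TZVP//B3LYP-D3(BJ)/def2-SVP moves the barrier, counted from the complex of the two partners, by 0.1 kcal/mol: the two values count as about the same. The path closes with a -65.9 kcal/mol reaction energy in electronic energy between the minima at the two ends of the path at B3LYP-D3(BJ)/def2-TZVP//B3LYP-D3(BJ)/def2-SVP in the gas phase.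

Another functional and another basis set arrive together with M06-2X/6-31G(d). The calculation now has a barrier of 5.0 kcal/mol in electronic energy above the complex of the two partners at M06-2X/6-31G(d)//B3LYP-D3(BJ)/def2-SVP in the gas phase. In electronic energy in the gas phase, the change from B3LYP-D3(BJ)/def2-SVP to M06-2X/6-31G(d)//B3LYP-D3(BJ)/def2-SVP moves the barrier, counted from the complex of the two partners, by 0.7 kcal/mol: the two values count as about the same. The two ends of the path are separated by a -72.1 kcal/mol reaction energy in electronic energy between the minima at the two ends of the path at M06-2X/6-31G(d)//B3LYP-D3(BJ)/def2-SVP in the gas phase.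

Two levels remain, ωB97X-D/6-311+G(d,p) and ωB97X-D/def2-TZVP, taken one basis set after the other. The former brings a barrier of 5.4 kcal/mol in electronic energy above the complex of the two partners at ωB97X-D/6-311+G(d,p)//B3LYP-D3(BJ)/def2-SVP in the gas phase. In electronic energy in the gas phase, the change from B3LYP-D3(BJ)/def2-SVP to ωB97X-D/6-311+G(d,p)//B3LYP-D3(BJ)/def2-SVP raises the barrier, counted from the complex of the two partners, by 1.1 kcal/mol. Its companion figure is a -74.5 kcal/mol reaction energy in electronic energy between the minima at the two ends of the path at ωB97X-D/6-311+G(d,p)//B3LYP-D3(BJ)/def2-SVP in the gas phase.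

The last single point brings a barrier of 6.4 kcal/mol in electronic energy above the complex of the two partners at ωB97X-D/def2-TZVP//B3LYP-D3(BJ)/def2-SVP in the gas phase. In electronic energy in the gas phase, the change from B3LYP-D3(BJ)/def2-SVP to ωB97X-D/def2-TZVP//B3LYP-D3(BJ)/def2-SVP raises the barrier, counted from the complex of the two partners, by 2.1 kcal/mol. Its companion figure is a -72.9 kcal/mol reaction energy in electronic energy between the minima at the two ends of the path at ωB97X-D/def2-TZVP//B3LYP-D3(BJ)/def2-SVP in the gas phase.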